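On seeing the structures, the forecaster thought of an allyl transfer through a six-membered cyclic arrangement of the reacting atoms. The drawn reaction is `C1CO[B:9]([CH2:5][CH:4]=[CH2:7])O1.FC(F)(F)[CH:1]=[O:8]>>FC(F)(F)[C@H:1]([CH2:7][CH:4]=[CH2:5])[O:8][B:9]1OCCO1`. As for the names used below, partner A is `[CH2:7]=[CH:4][CH2:5][B:9]1OCCO1`, which bears C4, C5, C7 and B9, and partner B is `[O:8]=[CH:1]C(F)(F)F`, which bears C1 and O8.

What has to change can be read off the drawing. C7-C1 forms and B9-O8 forms, while C5-B9 breaks. The double bond drawn between C7 and C4 in the allyl group is drawn between C4 and C5 in the product, and the carbonyl group ends as a single carbon-oxygen link that carries the boron.

How high would the climb be? The forecaster reasoned that the two ring oxygens on boron donate into its empty orbital and would leave it only a moderate Lewis acid. It reasoned that the trifluoromethyl group strips electron density from the carbonyl carbon and should make the aldehyde a stronger electrophile than an ordinary alkyl aldehyde. The barrier was expected to come down on that account.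

Where on the path would the saddle point lie? The forecaster argued that it should shift toward the reactant side, because it thought that less bond formation would be needed before the collapse to product begins.

What would the bonds at boron look like there? The forecaster expected the boron-oxygen contact to be still stretched relative to a finished bond, since it judged the oxygen of this aldehyde to be a poorer donor. The carbon-boron bond was expected to be only slightly lengthened from its resting value.

Now to the calculation, beginning with the geometry. The reacting atoms form a ring of six atoms in a chair shape, and the path runs in one stage. The optimised saddle point has a single imaginary frequency of 206i cm-1.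

How long is the new contact from boron to oxygen? The saddle point shows B9-O8 measuring 1.71 Å at the transition state, against B9-O8 measuring 1.36 Å at the product end of the path. On this distance, the blind forecast of 1.70 Å for B9-O8 at the transition state came out 0.01 Å too short, which counts as a hit.

How far has the allyl carbon let go of boron? The path starts with C5-B9 measuring 1.58 Å at the reactant end of the path and reaches C5-B9 measuring 1.65 Å at the transition state. The forecast of 1.72 Å for C5-B9 came out 0.07 Å too long, which counts as a hit.

The third bond is the carbon-carbon one. The computed structure has C7-C1 measuring 2.45 Å, and the path ends with C7-C1 measuring 1.54 Å at the product end of the path.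

Lengths alone do not tell how much of each change is done, and bond orders are the next thing to ask for. A word on conventions: bond orders are Wiberg bond orders in the IAO basis and charges are IAO charges, at B3LYP-D3(BJ)/def2-SVP. By that count B9-O8 has made 43% of its change in bond order at the transition state, and C5-B9 has made 17% of its change in bond order. For the carbon-carbon bond, C7-C1 has made 19% of its change in bond order. Over the set, on average the three forming and breaking bonds stand at 26% of their change in bond order. Regarding the place of the saddle point on the path, the blind forecast that the transition state would be early holds: the saddle point is early.

What does it cost to bring the two molecules into this shape? The energies need their convention: the level is B3LYP-D3(BJ)/def2-TZVP//B3LYP-D3(BJ)/def2-SVP in the gas phase and the energies are given in free energy (harmonic, 1 M), unless something else is named; a barrier is counted from the complex of the two partners. In the split into distortion and interaction, the 18.9 kcal/mol of electronic energy to distort partner A, the 5.0 kcal/mol of electronic energy to distort partner B and the electronic interaction energy of -26.5 kcal/mol between them add up to the barrier of -2.6 kcal/mol in electronic energy above the separated molecules at B3LYP-D3(BJ)/def2-SVP in the gas phase.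

Where does the path end? The calculation finds a reaction energy in free energy (harmonic, 1 M) between the minima at the two ends of the path at B3LYP-D3(BJ)/def2-TZVP//B3LYP-D3(BJ)/def2-SVP in the gas phase that comes to -35.8 kcal/mol.

How high, finally, is the climb from the complex? Two other functionals come first: one single-point evaluation yields a 13.8 kcal/mol barrier in free energy (harmonic, 1 M) above the complex of the two partners at M06-2X/def2-TZVP//B3LYP-D3(BJ)/def2-SVP in the gas phase. Another yields a 14.3 kcal/mol barrier in free energy (harmonic, 1 M) above the complex of the two partners at ωB97M-V/def2-TZVP//B3LYP-D3(BJ)/def2-SVP in the gas phase. The value to be judged is a 14.5 kcal/mol barrier in free energy (harmonic, 1 M) above the complex of the two partners at B3LYP-D3(BJ)/def2-TZVP//B3LYP-D3(BJ)/def2-SVP in the gas phase. Set against that figure, the blind forecast of 14.0 kcal/mol for the barrier in free energy (harmonic, 1 M) above the complex of the two partners at B3LYP-D3(BJ)/def2-TZVP//B3LYP-D3(BJ)/def2-SVP in the gas phase came out 0.5 kcal/mol too low, which counts as a hit.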